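Bonds to make and break in `Cc1ccc([N+:6](=[CH2:5])[CH-:3]/[CH:9]=[CH:1]/C)cc1>>Cc1ccc([N:6]2[CH2:5][C@@H:1](C)[CH:9]=[CH:3]2)cc1`: C5-C1 forms, and the drawing marks no bond as breaking. N6-C5 drops to a single bond, C9-C1 drops to a single bond, and C3-C9 rises to a double bond. The reactant carries formal charges, plus on N6 and minus on C3; the product carries none. The product has a five-membered ring of N6, C5, C1, C9 and C3, with the methyl group on C1 and the tolyl group on N6. As drawn, from left to right, this step is a 1,5-electrocyclisation of a C-vinyl azomethine ylide.

The saddle point and the minima on both sides were optimised at B3LYP-D3(BJ)/def2-SVP in the gas phase; every other level here is a single point on those structures. Open questions for these notes: how high is the barrier at the geometry's own level, what is the reaction energy there, and how far do both numbers differ from level to level?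

Convention for what comes next: energies are given in electronic energy at B3LYP-D3(BJ)/def2-SVP in the gas phase and a barrier is counted from the reactant at its lowest located minimum, unless something else is named. The climb to the saddle point comes out as a barrier of 9.4 kcal/mol at B3LYP-D3(BJ)/def2-SVP in the gas phase, in electronic energy, above the reactant at its lowest located minimum. The closed ring comes with a -40.7 kcal/mol reaction energy at B3LYP-D3(BJ)/def2-SVP in the gas phase, in electronic energy, between the reactant and the product, each at its lowest located minimum.

Now keep the functional and swap the basis set. The single point on the saddle point gives a barrier of 9.8 kcal/mol at B3LYP-D3(BJ)/def2-TZVP//B3LYP-D3(BJ)/def2-SVP in the gas phase, in electronic energy, above the reactant at its lowest located minimum. For the whole step, the same single points give a -38.0 kcal/mol reaction energy at B3LYP-D3(BJ)/def2-TZVP//B3LYP-D3(BJ)/def2-SVP in the gas phase, in electronic energy, between the reactant and the product, each at its lowest located minimum. In electronic energy in the gas phase, the change from B3LYP-D3(BJ)/def2-SVP to B3LYP-D3(BJ)/def2-TZVP//B3LYP-D3(BJ)/def2-SVP moves the barrier, counted from the reactant at its lowest located minimum, by 0.4 kcal/mol: the two values count as about the same.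

Next comes a different functional, taken with two basis sets. The calculation with the first set has a barrier of 8.7 kcal/mol at M06-2X/6-31G(d)//B3LYP-D3(BJ)/def2-SVP in the gas phase, in electronic energy, above the reactant at its lowest located minimum. Its value for the whole step is a -47.5 kcal/mol reaction energy at M06-2X/6-31G(d)//B3LYP-D3(BJ)/def2-SVP in the gas phase, in electronic energy, between the reactant and the product, each at its lowest located minimum. In electronic energy in the gas phase, the change from B3LYP-D3(BJ)/def2-SVP to M06-2X/6-31G(d)//B3LYP-D3(BJ)/def2-SVP moves the barrier, counted from the reactant at its lowest located minimum, by 0.7 kcal/mol: the two values count as about the same.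

The second set has a barrier of 9.1 kcal/mol at M06-2X/6-311+G(d,p)//B3LYP-D3(BJ)/def2-SVP in the gas phase, in electronic energy, above the reactant at its lowest located minimum. From reactant to product it comes to a -45.2 kcal/mol reaction energy at M06-2X/6-311+G(d,p)//B3LYP-D3(BJ)/def2-SVP in the gas phase, in electronic energy, between the reactant and the product, each at its lowest located minimum. In electronic energy in the gas phase, the change from B3LYP-D3(BJ)/def2-SVP to M06-2X/6-311+G(d,p)//B3LYP-D3(BJ)/def2-SVP moves the barrier, counted from the reactant at its lowest located minimum, by 0.3 kcal/mol: the two values count as about the same.

Two levels remain, each with its own functional. One of them yields a barrier of 8.7 kcal/mol at PBE0-D3(BJ)/def2-TZVP//B3LYP-D3(BJ)/def2-SVP in the gas phase, in electronic energy, above the reactant at its lowest located minimum. For the ring closure as a whole it yields a -44.5 kcal/mol reaction energy at PBE0-D3(BJ)/def2-TZVP//B3LYP-D3(BJ)/def2-SVP in the gas phase, in electronic energy, between the reactant and the product, each at its lowest located minimum. In electronic energy in the gas phase, the change from B3LYP-D3(BJ)/def2-SVP to PBE0-D3(BJ)/def2-TZVP//B3LYP-D3(BJ)/def2-SVP moves the barrier, counted from the reactant at its lowest located minimum, by 0.7 kcal/mol: the two values count as about the same.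

The remaining level puts the saddle point at a barrier of 8.5 kcal/mol at ωB97X-D/def2-SVP//B3LYP-D3(BJ)/def2-SVP in the gas phase, in electronic energy, above the reactant at its lowest located minimum. The step as a whole stands at a -49.1 kcal/mol reaction energy at ωB97X-D/def2-SVP//B3LYP-D3(BJ)/def2-SVP in the gas phase, in electronic energy, between the reactant and the product, each at its lowest located minimum. In electronic energy in the gas phase, the change from B3LYP-D3(BJ)/def2-SVP to ωB97X-D/def2-SVP//B3LYP-D3(BJ)/def2-SVP moves the barrier, counted from the reactant at its lowest located minimum, by 0.9 kcal/mol: the two values count as about the same.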